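`C[C:3](C)=[CH2:7].N#C[CH:2]=O`

Two methyl groups stand on C3 of isobutene, C7 at the other end of its double bond is a methylene end, and formyl cyanide carries a cyano group, a doubly bonded oxygen and the hydrogen H2 on C2, in the reaction as drawn: `C[C:3](C)=[CH2:7].N#C[CH:2]=O>>C[CH:3](C)[CH2:7][C:2](=O)C#N`. The bonds that change in this step: a carbon-carbon bond forms, a carbon-hydrogen bond forms, a carbon-hydrogen bond breaks and a carbon-carbon double bond becomes a single bond; the members of its class, steps that start from two molecules, drawn from a public data set and recomputed here, share this pattern. Membership goes by the changing bonds and by which of them share an atom, not by what else the molecules bear; the largest member has 10 non-hydrogen atoms. Isobutene is an alkene of four carbons, and its double bond, C3-C7, is the only multiple bond in that molecule. C3 carries no hydrogen as drawn, and C7 carries two. Formyl cyanide is an aldehyde, and H2 is the one hydrogen it has. Its carbonyl carbon C2 is bonded directly to the carbon of the cyano group. The four atoms that change their bonding are C2 and H2 of formyl cyanide and C3 and C7 of isobutene. In the step, C2-H2 breaks. C3-H2 forms, and C7-C2 forms; each of these new bonds joins an atom of isobutene to an atom of formyl cyanide. C3-C7 drops to a single bond. At the saddle point the reacting atoms C2, H2, C3 and C7 form a ring of four atoms. The product, `C[CH:3](C)[CH2:7][C:2](=O)C#N`, is a ketone: C2 now bears C7 where it bore H2, C3 now bears the former H2 along with its two methyl groups and C7, and C7 is a methylene between C3 and C2. The two barriers told here count from the separated molecules; in this class two molecules meet at the saddle point; all at B3LYP-D3(BJ)/def2-SVP, geometries and harmonic frequencies too, as ideal gases at 298.15 K and 1 atm each. To reach a free energy of activation the electronic barrier is corrected for zero-point energy, for thermal enthalpy and, through minus the temperature times its change, for entropy. This step has an electronic barrier of 37.8 kcal/mol; in free energy it stands at 50.3 kcal/mol: a correction of +12.5 kcal/mol. At the saddle point the two partners travel and tumble as one body; the free motion that is lost shows in the entropy term, +13.2 kcal/mol by itself. In the 72 steps counted for this class the median correction is +12.5 kcal/mol, four in five from +10.0 kcal/mol to +14.5 kcal/mol; this step's correction lies inside that range. A margin of 2.5 kcal/mol around the electronic barrier plus 12.5 kcal/mol took in at least four in five of these steps: keep it for a further step. For this step the sum is 50.3 kcal/mol, the computed barrier 50.3 kcal/mol: a gap of 0.0 kcal/mol, inside the margin.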